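Start with `O=[CH:7][N:1](O)[CH2:2][OH:4]` as drawn. N1 carries three groups: a hydroxyl group, the formyl carbon C7 and the methylene carbon C2. C2 in turn holds the hydroxyl oxygen O4. C7 is a formyl carbon, with its own carbonyl oxygen and one hydrogen. The products are `O[N:1]=[CH2:2]` and `O=[CH:7][OH:4]`.

Reading from one side of the arrow to the other, O4 ends up on the formyl carbon. The bond C7-O4 forms. The bond N1-C7 breaks, and C2-O4 breaks as well. The bond C2-N1 rises to a double bond. O4 keeps its hydrogen throughout, so the acid product gets its hydroxyl group whole from the methylene carbon. At the saddle point the reacting atoms N1, C2, O4 and C7 form a ring of four atoms.

For somebody who wants to know whether this fragmentation is worth thinking about, two things are open. How high is the barrier for this four-atom exchange? And how far does the number depend on the level at which it is evaluated? The saddle point and the minima on both sides of it were optimised at B3LYP-D3(BJ)/def2-SVP, and every other level is a single point on those structures.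

A word on conventions before any energy: what follows is electronic energy at B3LYP-D3(BJ)/def2-SVP in the gas phase wherever nothing else is named, with each barrier counted from the minimum at the reactant end of the path. For the climb out of the reactant minimum the calculation finds a 59.7 kcal/mol barrier in electronic energy above the minimum at the reactant end of the path at B3LYP-D3(BJ)/def2-SVP in the gas phase. The energy balance of the step comes out as a reaction energy of -11.3 kcal/mol in electronic energy between the minima at the two ends of the path at B3LYP-D3(BJ)/def2-SVP in the gas phase.

What does the dispersion term contribute? With it left out, the result is a 60.2 kcal/mol barrier in electronic energy above the minimum at the reactant end of the path at B3LYP/def2-SVP//B3LYP-D3(BJ)/def2-SVP in the gas phase. Put as a shift, at B3LYP-D3(BJ)/def2-SVP, in electronic energy, the D3(BJ) dispersion term moves the barrier, counted from the minimum at the reactant end of the path, by 0.5 kcal/mol, which counts as about the same. The same level has a reaction energy of -12.1 kcal/mol in electronic energy between the minima at the two ends of the path at B3LYP/def2-SVP//B3LYP-D3(BJ)/def2-SVP in the gas phase.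

Next come the two levels with the triple-zeta basis set. The one taken up here yields a 63.7 kcal/mol barrier in electronic energy above the minimum at the reactant end of the path at M06-2X/def2-TZVP//B3LYP-D3(BJ)/def2-SVP in the gas phase. Against the geometry's own level, in electronic energy in the gas phase, the change from B3LYP-D3(BJ)/def2-SVP to M06-2X/def2-TZVP//B3LYP-D3(BJ)/def2-SVP raises the barrier, counted from the minimum at the reactant end of the path, by 4.0 kcal/mol. For the balance of the step it has a reaction energy of -4.8 kcal/mol in electronic energy between the minima at the two ends of the path at M06-2X/def2-TZVP//B3LYP-D3(BJ)/def2-SVP in the gas phase.

What remains is the other triple-zeta level. Its energy balance is a reaction energy of -6.3 kcal/mol in electronic energy between the minima at the two ends of the path at ωB97M-V/def2-TZVP//B3LYP-D3(BJ)/def2-SVP in the gas phase. Its number for the climb is a 60.2 kcal/mol barrier in electronic energy above the minimum at the reactant end of the path at ωB97M-V/def2-TZVP//B3LYP-D3(BJ)/def2-SVP in the gas phase. Set against the starting level, in electronic energy in the gas phase, the change from B3LYP-D3(BJ)/def2-SVP to ωB97M-V/def2-TZVP//B3LYP-D3(BJ)/def2-SVP moves the barrier, counted from the minimum at the reactant end of the path, by 0.5 kcal/mol, which counts as about the same.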